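I look at the reaction as drawn: `O=[C:2]=[CH:7]F.C[Si](C)(C)OC[CH:6]=[O:3]>>C[Si](C)(C)OC[C@H:6]1[C@H:7](F)[C:2](=O)[O:3]1`. Two bonds have to form: C7-C6 and C2-O3. No bond breaks as drawn. C7-C2 drops to a single bond. C6-O3 drops to a single bond. C7 carries the fluorine. C6 carries the side chain with the trimethylsilyl ether. The product holds a four-membered ring.

As drawn, from left to right, this step is a [2+2] cycloaddition of a ketene with a carbonyl compound to a beta-lactone.

One saddle point stands between these two ends. How high is it? Which number do I call its barrier? Which kind of energy do I count in? Which level do I read it at? What does a solvent do to it?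

I need a convention before any number. The level is ωB97M-V/def2-TZVP//B3LYP-D3(BJ)/def2-SVP in the gas phase and the energies are given in electronic energy, unless something else is named; a barrier is counted from the separated molecules. The calculation gives a barrier in electronic energy above the separated molecules at ωB97M-V/def2-TZVP//B3LYP-D3(BJ)/def2-SVP in the gas phase that comes to 9.6 kcal/mol. That is my starting point.

Now I add vibrations. Zero-point energy is the vibrational energy that a molecule keeps even at absolute zero. With that term I have a barrier in electronic energy with zero-point energy above the separated molecules at ωB97M-V/def2-TZVP//B3LYP-D3(BJ)/def2-SVP in the gas phase that comes to 11.5 kcal/mol. Next I take enthalpy. I write down a barrier in enthalpy above the separated molecules at ωB97M-V/def2-TZVP//B3LYP-D3(BJ)/def2-SVP in the gas phase that comes to 10.7 kcal/mol. Now free energy. I note a barrier in free energy (harmonic, 1 atm) above the separated molecules at ωB97M-V/def2-TZVP//B3LYP-D3(BJ)/def2-SVP in the gas phase that comes to 24.2 kcal/mol. The same move can also be made at the geometry's own level. Going from electronic energy to free energy (harmonic, 1 atm) at B3LYP-D3(BJ)/def2-SVP in the gas phase raises the barrier, counted from the separated molecules, by 14.6 kcal/mol. The low modes get a different treatment next. The calculation then arrives at a barrier in free energy (low modes after Grimme, 1 atm) above the separated molecules at ωB97M-V/def2-TZVP//B3LYP-D3(BJ)/def2-SVP in the gas phase that comes to 24.9 kcal/mol. The standard state is the last switch. For the harmonic treatment I get a barrier in free energy (harmonic, 1 M) above the separated molecules at ωB97M-V/def2-TZVP//B3LYP-D3(BJ)/def2-SVP in the gas phase that comes to 22.3 kcal/mol. For the low-mode treatment I get a barrier in free energy (low modes after Grimme, 1 M) above the separated molecules at ωB97M-V/def2-TZVP//B3LYP-D3(BJ)/def2-SVP in the gas phase that comes to 23.0 kcal/mol.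

Now I hold the geometries fixed and change the level. On the geometries optimised at B3LYP-D3(BJ)/def2-SVP, the saddle point's and those of the minima on both sides, the barrier in electronic energy above the separated molecules in the gas phase comes to 5.6 kcal/mol at B3LYP-D3(BJ)/def2-SVP, 4.1 kcal/mol at B3LYP-D3(BJ)/6-31G(d), 8.2 kcal/mol at B3LYP-D3(BJ)/def2-TZVP, 11.4 kcal/mol at ωB97X-D/def2-TZVP and 9.6 kcal/mol at ωB97M-V/def2-TZVP. Then the shifts against the geometry's own level, one at a time. In turn, in electronic energy in the gas phase, the change from B3LYP-D3(BJ)/def2-SVP to B3LYP-D3(BJ)/6-31G(d)//B3LYP-D3(BJ)/def2-SVP lowers the barrier, counted from the separated molecules, by 1.5 kcal/mol. Next, in electronic energy in the gas phase, the change from B3LYP-D3(BJ)/def2-SVP to B3LYP-D3(BJ)/def2-TZVP//B3LYP-D3(BJ)/def2-SVP raises the barrier, counted from the separated molecules, by 2.6 kcal/mol. Also, in electronic energy in the gas phase, the change from B3LYP-D3(BJ)/def2-SVP to ωB97X-D/def2-TZVP//B3LYP-D3(BJ)/def2-SVP raises the barrier, counted from the separated molecules, by 5.8 kcal/mol.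

Solvent comes last. Two continuum models, two solvents, four shifts. I take one solvent. Going from the gas phase to a conductor-like polarizable continuum model of acetonitrile at B3LYP-D3(BJ)/def2-SVP, in electronic energy, raises the barrier, counted from the separated molecules, by 1.5 kcal/mol. Then, going from the gas phase to the SMD (solvation model based on density) continuum model of acetonitrile at B3LYP-D3(BJ)/def2-SVP, in electronic energy, moves the barrier, counted from the separated molecules, by 0.7 kcal/mol, which counts as about the same. Now the second solvent. Going from the gas phase to a conductor-like polarizable continuum model of toluene at B3LYP-D3(BJ)/def2-SVP, in electronic energy, moves the barrier, counted from the separated molecules, by 0.9 kcal/mol, which counts as about the same. And going from the gas phase to the SMD (solvation model based on density) continuum model of toluene at B3LYP-D3(BJ)/def2-SVP, in electronic energy, moves the barrier, counted from the separated molecules, by 0.3 kcal/mol, which counts as about the same.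

That leaves where the step leads. For the step as a whole the calculation has a reaction energy in electronic energy between the minima at the two ends of the path at ωB97M-V/def2-TZVP//B3LYP-D3(BJ)/def2-SVP in the gas phase that comes to -42.5 kcal/mol. Beside it stands a reaction energy in electronic energy between the minima at the two ends of the path at B3LYP-D3(BJ)/def2-SVP in the gas phase that comes to -39.4 kcal/mol.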